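`CC(=O)[N-:5]/[N+:2](C)=[N:7]/C(F)(F)F.FC(F)(F)[C:4]#[CH:3]`

An acetyl group sits on N5, which carries the negative charge, a methyl group sits on the positive N2, and a trifluoromethyl group sits on N7; on the alkyne, C4 bears another trifluoromethyl group and C3 bears a hydrogen: `CC(=O)[N-:5]/[N+:2](C)=[N:7]/C(F)(F)F.FC(F)(F)[C:4]#[CH:3]>>CC(=O)[N:5]1[N:2](C)[N:7](C(F)(F)F)[CH:3]=[C:4]1C(F)(F)F`.

The step drawn here, read from left to right, is a 1,3-dipolar cycloaddition of an azimine to an alkyne.

The two new bonds are N7-C3 and N5-C4, and the product is a ring of five atoms: N5, N2, N7, C3 and C4. N7-N2 drops to a single bond and C3-C4 drops to a double bond in the same step. What do those groups do to the climb? Here is how a forecaster reasoned from the drawing alone.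

The forecaster reasoned that the acetyl group would pull the negative charge of N5 into the carbonyl and leave the dipole a weaker donor. It thought that the trifluoromethyl group on N7 would drain the dipole further, and that the one on C4 would lower the accepting orbital of the alkyne. The forecaster judged that a new bond beside the trifluoromethyl group on C4 would push the barrier up. For the energy of the whole step, the forecaster reasoned that two strong carbon-nitrogen bonds would be paid for with two pi bonds and the dipole's own stabilisation. It thought that a ring with one carbon-carbon double bond and three nitrogens in a row, joined by weak single bonds, would hold back the energy released.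

A barrier means something to me once I know how it was counted. Here, barriers are counted from the separated molecules; unless something else is named they are given in electronic energy, in the gas phase, at ωB97M-V/def2-TZVP//B3LYP-D3(BJ)/def2-SVP. The calculation finds a barrier of 12.7 kcal/mol in electronic energy above the separated molecules at ωB97M-V/def2-TZVP//B3LYP-D3(BJ)/def2-SVP in the gas phase. The blind forecast of 17.0 kcal/mol for the barrier in electronic energy above the separated molecules at ωB97M-V/def2-TZVP//B3LYP-D3(BJ)/def2-SVP in the gas phase lies 4.3 kcal/mol over the calculated value.

The same saddle point also comes with a barrier of 18.1 kcal/mol in electronic energy above the complex of the two partners at ωB97M-V/def2-TZVP//B3LYP-D3(BJ)/def2-SVP in the gas phase. How far apart do the two zeros lie? Counted from the complex of the two partners the barrier in electronic energy at B3LYP-D3(BJ)/def2-SVP in the gas phase is 8.5 kcal/mol higher than counted from the separated molecules. The depth of the complex is no sharp number here: in a double-zeta basis close partners borrow each other's basis functions, and that lowers both the complex and the transition state by a few kcal/mol against the separated molecules.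

Next comes the choice of method, with every structure left as it is. With the saddle point and the minima on both sides kept as optimised at B3LYP-D3(BJ)/def2-SVP, the barrier in electronic energy above the separated molecules in the gas phase comes to 6.4 kcal/mol at B3LYP-D3(BJ)/def2-SVP, 7.2 kcal/mol at M06-2X/6-31G(d), 10.9 kcal/mol at PBE0-D3(BJ)/def2-TZVP, 13.0 kcal/mol at ωB97X-D/6-311+G(d,p) and 12.7 kcal/mol at ωB97M-V/def2-TZVP. The shifts against the first of those values can be taken one at a time. To begin, going from B3LYP-D3(BJ)/def2-SVP to M06-2X/6-31G(d)//B3LYP-D3(BJ)/def2-SVP, in electronic energy in the gas phase, moves the barrier, counted from the separated molecules, by 0.7 kcal/mol, which counts as about the same. Next, going from B3LYP-D3(BJ)/def2-SVP to PBE0-D3(BJ)/def2-TZVP//B3LYP-D3(BJ)/def2-SVP, in electronic energy in the gas phase, raises the barrier, counted from the separated molecules, by 4.5 kcal/mol. Then, going from B3LYP-D3(BJ)/def2-SVP to ωB97X-D/6-311+G(d,p)//B3LYP-D3(BJ)/def2-SVP, in electronic energy in the gas phase, raises the barrier, counted from the separated molecules, by 6.6 kcal/mol.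

What I want to know at the end is where the step leads. The step closes with a reaction energy in electronic energy between the minima at the two ends of the path at ωB97M-V/def2-TZVP//B3LYP-D3(BJ)/def2-SVP in the gas phase that comes to -57.4 kcal/mol. The same path carries a reaction energy in electronic energy between the minima at the two ends of the path at B3LYP-D3(BJ)/def2-SVP in the gas phase that comes to -57.1 kcal/mol. The ring also has a reaction energy in electronic energy between the separate, relaxed molecules of the two sides at ωB97M-V/def2-TZVP//B3LYP-D3(BJ)/def2-SVP in the gas phase that comes to -67.3 kcal/mol. Turning to the energy of the whole step, the blind forecast of -38.0 kcal/mol for the reaction energy in electronic energy between the separate, relaxed molecules of the two sides at ωB97M-V/def2-TZVP//B3LYP-D3(BJ)/def2-SVP in the gas phase lies 29.3 kcal/mol over the calculated value.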